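The drawing tells which groups sit where: `C=CC[N+:8](=[CH2:3])[O-:2].CO[C:4](C)=[CH2:7]>>C=CC[N:8]1[CH2:3][CH2:7][C@@:4](C)(OC)[O:2]1`. The step drawn here, read from left to right, is a 1,3-dipolar cycloaddition of a nitrone to an alkene.

On the nitrone `C=CC[N+:8](=[CH2:3])[O-:2]`, N8 carries an allyl group, a formal positive charge and a double bond to C3, a bare methylene end with two hydrogens. O2 is bonded to N8 alone and carries the formal negative charge. The allyl group's own carbon-carbon double bond is drawn unchanged in the product. On the alkene `[CH2:7]=[C:4](C)OC`, the double bond runs between C7 and C4. C7 is a methylene end as well, with two hydrogens. C4 carries no hydrogen: it bears a methyl group and a methoxy group, attached through the oxygen of that group, so both substituents of the alkene sit on one carbon.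

Two bonds form in the step. C3-C7 is a new bond, joining the two methylene ends. O2-C4 is a new bond, joining the oxygen of the nitrone to the substituted carbon of the alkene. C3-N8 drops to a single bond, and C7-C4 drops to a single bond. N8-O2 is drawn as a single bond on both sides of the arrow. The product `C=CC[N:8]1[CH2:3][CH2:7][C@@:4](C)(OC)[O:2]1` is a neutral molecule with a new saturated ring of five atoms, in which nitrogen and oxygen are directly bonded. N8 still bears its allyl group, and C4 now bears four different groups, drawn with one definite configuration.

On geometries from B3LYP-D3(BJ)/def2-SVP throughout: electronic energies in the gas phase, with barriers from the separated molecules. This step's barrier reads 6.5 kcal/mol at B3LYP-D3(BJ)/def2-SVP and 12.8 kcal/mol at ωB97M-V/def2-TZVP, a move by +6.3 kcal/mol. Eight of ten of the 299 steps of its class computed alike show a move between +4.1 kcal/mol and +6.8 kcal/mol, with a median of +5.3 kcal/mol: this step lies inside that span. The barrier at B3LYP-D3(BJ)/def2-SVP with the class's median added came within 1.5 kcal/mol of the barrier at ωB97M-V/def2-TZVP in eight of ten or more of these steps: allow for as much on a next step of the class. Tried on this step: 11.8 kcal/mol expected, 12.8 kcal/mol found at ωB97M-V/def2-TZVP: off by 1.0 kcal/mol, inside the allowance.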